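Let us put the two partners on the board, `FC(F)[C:2]#[N+:5][S-:6]` and `C[C:4](C)=[CH:7]CC#N`. In the sulfur-bearing molecule, C2 carries the difluoromethyl group and is triply bonded to N5, and S6 sits at the end of the chain on N5. N5 bears a formal plus charge and S6 a formal minus charge. In the alkene, C4 carries two methyl groups, while C7 carries one hydrogen and the cyanomethyl arm, and a double bond joins C4 and C7.

We can join these ends in two ways. One is the methyl-bearing carbon at carbon path, which we draw as `FC(F)[C:2]#[N+:5][S-:6].C[C:4](C)=[CH:7]CC#N>>C[C:4]1(C)[C:2](C(F)F)=[N:5][S:6][C@H:7]1CC#N`. Here C2-C4 forms and S6-C7 forms, and the two methyl groups end up on the ring carbon bonded to C2. The other is the methyl-bearing carbon at sulfur path, which we draw as `FC(F)[C:2]#[N+:5][S-:6].C[C:4](C)=[CH:7]CC#N>>C[C:4]1(C)[S:6][N:5]=[C:2](C(F)F)[C@H:7]1CC#N`. Here C2-C7 forms and S6-C4 forms, and the two methyl groups end up on the ring carbon bonded to S6. On both paths C2-N5 drops to a double bond and C4-C7 drops to a single bond. Each product as drawn is a five-membered ring.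

What would one expect from these drawings alone? The forecaster reasoned that the difluoromethyl group would make C2 the electrophilic end of the dipole. It reasoned that sulfur would be the softer, nucleophilic end. It thought that the most available electron density of the alkene would sit at C7. The forecaster argued that the two methyl groups on C4 would press against the difluoromethyl group on C2 if those two carbons met. It judged that sulfur with its long bonds would tolerate those methyl groups far better. The forecaster expected that the methyl-bearing carbon at sulfur path would have the lower barrier. It also guessed the size of the gap between the two barriers.

What follows is electronic energy at ωB97M-V/def2-TZVP on geometries from B3LYP-D3(BJ)/def2-SVP in the gas phase wherever nothing else is named, with each barrier counted from the separated molecules. On the barriers themselves, the blind forecast that the methyl-bearing carbon at sulfur path would have the lower barrier holds: the barrier in electronic energy above the separated molecules at ωB97M-V/def2-TZVP//B3LYP-D3(BJ)/def2-SVP in the gas phase on the methyl-bearing carbon at carbon path, 8.1 kcal/mol, is higher than that on the methyl-bearing carbon at sulfur path, 6.9 kcal/mol. The methyl-bearing carbon at sulfur path is favoured over the methyl-bearing carbon at carbon path, of the paths computed. As a single number for the gap, the barrier in electronic energy above the separated molecules at ωB97M-V/def2-TZVP//B3LYP-D3(BJ)/def2-SVP in the gas phase of the methyl-bearing carbon at carbon path lies 1.2 kcal/mol above that of the methyl-bearing carbon at sulfur path. Now the size of that gap. The blind forecast of 3.0 kcal/mol for the gap by which the methyl-bearing carbon at sulfur path would lie below the other, both barriers taken in electronic energy above the separated molecules at ωB97M-V/def2-TZVP//B3LYP-D3(BJ)/def2-SVP in the gas phase, came out 1.8 kcal/mol too large, which counts as a hit.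

With the barriers on the board, we go to the structures behind them. One optimised saddle point has C2-C4 at 2.27 Å and S6-C7 at 2.81 Å at the transition state of the methyl-bearing carbon at carbon path. The other has C2-C7 at 2.23 Å and S6-C4 at 2.96 Å at the transition state of the methyl-bearing carbon at sulfur path. Lengths tell us where the atoms stand, and we also want the change in bonding. Here by bond order is meant the Wiberg bond order in the IAO basis, at B3LYP-D3(BJ)/def2-SVP. Setting the two saddle points side by side, the mean share of their change in bond order that the two forming bonds have made at the transition state of the methyl-bearing carbon at sulfur path, 24%, and that at the transition state of the methyl-bearing carbon at carbon path, 26%, are about the same. As for their place along the way to the products, the transition state is early in both paths. Our next measure on these saddle points is synchronicity, and the synchronicity at the transition state of the methyl-bearing carbon at carbon path, 0.93, is larger than that at the transition state of the methyl-bearing carbon at sulfur path, 0.85.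

Now we move to the two rings at the end of the reaction. For the energy between the two sides, the reaction energy in electronic energy between the separate, relaxed molecules of the two sides at ωB97M-V/def2-TZVP//B3LYP-D3(BJ)/def2-SVP in the gas phase on the methyl-bearing carbon at sulfur path, -60.6 kcal/mol, and that on the methyl-bearing carbon at carbon path, -59.6 kcal/mol, are about the same. One last pair of barriers stands beside the ones we began with, and the barrier in electronic energy above the separated molecules at B3LYP-D3(BJ)/def2-SVP in the gas phase on the methyl-bearing carbon at sulfur path, 0.2 kcal/mol, is lower than that on the methyl-bearing carbon at carbon path, 1.9 kcal/mol.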